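`C[C:3]([CH3:8])=[C:9](C)[N-:1][N+:7]#[C:6]C1CCC1`

Start with the two bonds that have to change at H8: H8-C8 has to break and H8-C6 has to form, and you can read both off the reaction as drawn, `C[C:3]([CH3:8])=[C:9](C)[N-:1][N+:7]#[C:6]C1CCC1>>C[C:3](=[CH2:8])/[C:9](C)=[N:1]\[N:7]=[CH:6]\C1CCC1`. The step drawn here, read from left to right, is a [1,6] shift of hydrogen from a methyl group, cis to the dipole on the far carbon of the vinyl group, to the nitrile carbon of an N-vinyl nitrile imine, giving an azine. This shift is one of two rival steps of this nitrile imine, and this calculation does not show it to beat the other, ring closure to a 4H-pyrazole.

Now read the left-hand structure with me, atom by atom. C8 is the methyl carbon that carries H8, and it is bonded to C3. C3 also bears a second methyl group, and a double bond joins it to C9. C9 carries a methyl group of its own and is bonded to N1, which bears the negative charge. N1 is bonded to N7, which bears the positive charge, and N7 is joined by a triple bond to C6. C6 carries the cyclobutyl ring, a ring of four carbons. So H8 has to travel from one end of this chain to the other: count along it and you pass C8, C3, C9, N1, N7 and C6.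

On the right-hand side the rest of the chain is redrawn. C8-C3 rises to a double bond. C3-C9 drops to a single bond. C9-N1 rises to a double bond. N7-C6 is drawn as a triple bond on the left and as a double bond on the right. In the product, the former H8 stands on C6 and C8 is a methylene end, while C3 and C9 each keep their methyl group and the cyclobutyl ring stays on C6.

Now walk the path with me from the reactant end, keeping your eye on H8. The bond orders are of Wiberg's kind, in the IAO basis. The level is B3LYP-D3(BJ)/def2-SVP in the gas phase, the energies are given in electronic energy and a barrier is counted from the minimum at the reactant end of the path, unless something else is named.

Look at H8, with C8 on one side and C6 on the other: the point at 2% of the stretch of the path in which the bonds change has an electronic energy at B3LYP-D3(BJ)/def2-SVP in the gas phase of 9.1 kcal/mol above the minimum at the reactant end of the path, with 2.01 Å for H8-C6 (bond order 0.05), 1.11 Å for H8-C8 (0.89).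

Where does the transition state lie? 49% of the stretch of the path in which the bonds change lies before the transition state.

Is that an early or a late transition state? Early or late is judged here by the bond orders: on average the two forming and breaking bonds have come 46% of their way at the transition state (early under 40%, late over 60%), which makes it central; the place on the way, in per cent of the stretch, is a second measure. Along the path the bonds change in one stage.

And how high does the transition state stand? The climb comes out as a barrier of 19.6 kcal/mol above the minimum at the reactant end of the path, in electronic energy at B3LYP-D3(BJ)/def2-SVP in the gas phase. Beside it stands a barrier of 22.4 kcal/mol above the minimum at the reactant end of the path, in electronic energy at ωB97M-V/def2-TZVP//B3LYP-D3(BJ)/def2-SVP in the gas phase.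

Now look again at H8 between C6 and C8: the point at 76% of the stretch of the path in which the bonds change has an electronic energy at B3LYP-D3(BJ)/def2-SVP in the gas phase of 8.7 kcal/mol above the minimum at the reactant end of the path, with 1.12 Å for H8-C6 (bond order 0.82), 1.80 Å for H8-C8 (0.09).

From the point at 76% of that stretch the energy has 32.3 kcal/mol yet to fall to the minimum at the product end of the path. The step has a reaction energy that comes to -23.6 kcal/mol between the minima at the two ends of the path, in electronic energy at B3LYP-D3(BJ)/def2-SVP in the gas phase.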